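`CC(C)[C@:1]1([Se@:3](C)=[O:8])CCC[CH2:6]1`

C1 is a carbon of a five-membered ring and bears an isopropyl group and the selenium Se3. Se3 carries a methyl group and the oxygen O8. The ring neighbour C6 bears H6. The whole step as drawn: `CC(C)[C@:1]1([Se@:3](C)=[O:8])CCC[CH2:6]1>>CC(C)[C:1]1=[CH:6]CCC1.C[Se:3][OH:8]`. The products are `CC(C)[C:1]1=[CH:6]CCC1` and `C[Se:3][OH:8]`. In the drawing H6-O8 forms, H6-C6 breaks and C1-Se3 breaks, while C6-C1 rises to a double bond and Se3-O8 drops to a single bond.

The step drawn here, read from left to right, is a selenoxide syn elimination.

The forecaster reasoned that C1-Se3 would be weak at a fully substituted ring carbon. It expected the polarised selenium-oxygen bond to offer a basic oxygen that would take up H6 smoothly. The forecaster concluded that the climb should be an easy one. For the reaction energy, the forecaster reasoned that C1-Se3 and H6-C6 would be traded for a pi bond between C6 and C1 and for H6-O8. It mistakenly expected the split of one molecule into two to help as well, though that gain is entropic and counts only in free energy, and so it concluded that the step should run clearly downhill in electronic energy.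

Time for the calculation. Here the level is ωB97M-V/def2-TZVP//B3LYP-D3(BJ)/def2-SVP in the gas phase, energies are told in electronic energy and a barrier is measured from the reactant at its lowest located minimum, save where something else is named. The saddle point stands at a barrier of 23.9 kcal/mol at ωB97M-V/def2-TZVP//B3LYP-D3(BJ)/def2-SVP in the gas phase, in electronic energy, above the reactant at its lowest located minimum. The blind forecast of 18.0 kcal/mol for the barrier in electronic energy above the reactant at its lowest located minimum at ωB97M-V/def2-TZVP//B3LYP-D3(BJ)/def2-SVP in the gas phase turned out 5.9 kcal/mol too low.

Now the ladder of energy kinds. The first rung has a barrier of 20.2 kcal/mol at ωB97M-V/def2-TZVP//B3LYP-D3(BJ)/def2-SVP in the gas phase, in electronic energy with zero-point energy, above the reactant at its lowest located minimum. Next comes a barrier of 20.2 kcal/mol at ωB97M-V/def2-TZVP//B3LYP-D3(BJ)/def2-SVP in the gas phase, in enthalpy, above the reactant at its lowest located minimum. The harmonic route to free energy gives a barrier of 19.5 kcal/mol at ωB97M-V/def2-TZVP//B3LYP-D3(BJ)/def2-SVP in the gas phase, in free energy (harmonic, 1 atm), above the reactant at its lowest located minimum.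

Low modes after Grimme means that each vibration's entropy lies between that of a harmonic oscillator and that of a free rotor, the softer the vibration the closer to the rotor, while zero-point energy and enthalpy stay harmonic. That treatment gives a barrier of 19.9 kcal/mol at ωB97M-V/def2-TZVP//B3LYP-D3(BJ)/def2-SVP in the gas phase, in free energy (low modes after Grimme, 1 atm), above the reactant at its lowest located minimum.

Last rung, the standard state. The harmonic route now has a barrier of 19.5 kcal/mol at ωB97M-V/def2-TZVP//B3LYP-D3(BJ)/def2-SVP in the gas phase, in free energy (harmonic, 1 M), above the reactant at its lowest located minimum. The Grimme route has a barrier of 19.9 kcal/mol at ωB97M-V/def2-TZVP//B3LYP-D3(BJ)/def2-SVP in the gas phase, in free energy (low modes after Grimme, 1 M), above the reactant at its lowest located minimum.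

Then the starting point of the count, back in bare electronic energy. The saddle point also carries a barrier of 21.9 kcal/mol at ωB97M-V/def2-TZVP//B3LYP-D3(BJ)/def2-SVP in the gas phase, in electronic energy, above the minimum at the reactant end of the path.

Now where the step leads. The step has a -0.2 kcal/mol reaction energy at ωB97M-V/def2-TZVP//B3LYP-D3(BJ)/def2-SVP in the gas phase, in electronic energy, between the separate, relaxed molecules of the two sides. The blind forecast of -10.0 kcal/mol for the reaction energy in electronic energy between the separate, relaxed molecules of the two sides at ωB97M-V/def2-TZVP//B3LYP-D3(BJ)/def2-SVP in the gas phase turned out 9.8 kcal/mol too low. The path has a -9.2 kcal/mol reaction energy at ωB97M-V/def2-TZVP//B3LYP-D3(BJ)/def2-SVP in the gas phase, in electronic energy, between the minima at the two ends of the path. The same path shows a -11.9 kcal/mol reaction energy at B3LYP-D3(BJ)/def2-SVP in the gas phase, in electronic energy, between the minima at the two ends of the path.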